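Which bonds are made and broken in `C[C@H:5]1[CH:4]=[C:6](Cl)[CH2:7][N:2]=[N:3]1>>C/[CH:5]=[CH:4]/[C:6](Cl)=[CH2:7].[N:2]#[N:3]`, and what does the calculation give for this step?

The step drawn here, read from left to right, is a retro-Diels-Alder loss of dinitrogen from a 3,6-dihydropyridazine to a diene.

Two bonds have to break, C5-N3 and C7-N2, and no bond forms between atoms that were unbonded in the reactant. C5-C4 rises to a double bond, and C6-C7 rises to a double bond. C4-C6 drops to a single bond. N2-N3 rises to a triple bond. The reactant is one molecule, a six-membered ring of C5, C4, C6, C7, N2 and N3, in which N2 and N3 share a double bond and C4 and C6 share another. C5 is a stereocentre there, bearing a methyl group and one hydrogen, and C7 is a methylene carbon. Chlorine stands on C6. The product side has two molecules: dinitrogen, made of N2 and N3 alone, and an open-chain diene with the carbon chain C5, C4, C6, C7. In the diene C5 is no longer a stereocentre, and the C5-C4 double bond is drawn trans.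

Each reaction energy is the difference between the separate, relaxed molecules of the two sides: what the product side has, less what the reactant side has; the class is one in which one molecule becomes two; a single level serves throughout, B3LYP-D3(BJ)/def2-SVP in the gas phase, for geometries and harmonic frequencies too. This step's reaction energy is -33.6 kcal/mol in electronic energy and -37.7 kcal/mol with zero-point energy: a correction of -4.1 kcal/mol. Zero-point energy is what vibrations hold even at absolute zero; two molecules made from one have fewer vibrations together than the one had. Across all classes, over 8,144 computed steps in which one molecule becomes two (none larger than 24 non-hydrogen atoms), the correction has a median of -3.8 kcal/mol, and four in five lie between -5.0 kcal/mol and -2.4 kcal/mol; a step of an unknown class can go by this: take 3.8 kcal/mol off its electronic reaction energy, give or take 1.4 kcal/mol. For the 345 steps counted in this class alone the correction has a median of -4.0 kcal/mol and spans -4.3 kcal/mol to -3.7 kcal/mol in four cases of five; the step told here stands inside that range. Knowing the class sharpens the estimate: take 4.0 kcal/mol off the electronic reaction energy of a further step to reach the one with zero-point energy, margin 0.3 kcal/mol, that range's farthest reach from its median; the margins told here describe the correction's spread, not the reaction energy's accuracy. On this step, by the count of molecules alone, -33.6 kcal/mol less 3.8 kcal/mol gives -37.4 kcal/mol, 0.3 kcal/mol from the computed -37.7 kcal/mol: inside the count's margin of 1.4 kcal/mol. By the class's median, -33.6 kcal/mol less 4.0 kcal/mol, the estimate for this step is -37.6 kcal/mol: a gap of 0.1 kcal/mol to the computed -37.7 kcal/mol, inside the class's margin of 0.3 kcal/mol; on this step the class's rule is the closer of the two.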